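Take nothing beyond what the drawing shows: `COC[N:2]=[N+:4]=[N-:5].N#C[C:3]#[C:6]C#N>>COC[n:2]1[n:4][n:5][c:6](C#N)[c:3]1C#N`. N2 is the azide nitrogen that carries the chain, a methylene group joined through an oxygen atom to a methyl group. N4 sits in the middle of the azide with the formal positive charge, and N5 stands at its free end with the formal negative charge. In the other molecule, C3 and C6 are the two alkyne carbons, joined by a triple bond, and each of them bears one cyano group. The two carbons are therefore alike as drawn, whereas the two ends of the azide differ: one end bears the chain and the other bears nothing.

Comparing the two sides of the reaction, two bonds form, N2-C3 and N5-C6. The chain stays on N2, and a cyano group stays on each of C3 and C6. The product as drawn holds a ring of five atoms. The drawing puts N4-N5 and C3-C6 inside that ring as well. N2 is then bonded to the methylene carbon, to N4 and to C3, while N5 is bonded to N4 and to C6. A drawing carries neither distances nor energies, and those have to come from the calculation.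

As drawn, from left to right, this step is a 1,3-dipolar cycloaddition of an azide to an alkyne.

Terms need pinning down for what comes: unless something else is named, an energy here is an electronic energy at B3LYP-D3(BJ)/def2-SVP in the gas phase and a barrier is counted from the complex of the two partners. Every claim about a bond needs its yardstick too: bond orders are Wiberg bond orders in the IAO basis and charges are IAO charges.

Where on the path does the transition state lie? The transition state comes at 35% of the stretch of the path in which the bonds change. Does that per cent say how far the bonds have come? Judged by how far the bond changes have come at the transition state, 23% on average (under 40% early, over 60% late), the transition state is early; the per cent of the stretch says where it lies on the way, which is another measure.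

How high is this transition state? The climb comes to a barrier of 15.9 kcal/mol above the complex of the two partners, in electronic energy at B3LYP-D3(BJ)/def2-SVP in the gas phase. Beside it stands a barrier of 17.8 kcal/mol above the complex of the two partners, in electronic energy at ωB97M-V/def2-TZVP//B3LYP-D3(BJ)/def2-SVP in the gas phase.

What are the distances from N2 to C3 and from N5 to C6 along the stretch? The point at 48% of the stretch of the path in which the bonds change has an electronic energy at B3LYP-D3(BJ)/def2-SVP in the gas phase of 13.2 kcal/mol above the complex of the two partners, with 1.92 Å for N2-C3 (bond order 0.51), 2.10 Å for N5-C6 (0.44).

Are N2-C3 and N5-C6 real bonds yet, further along? The point at 97% of that stretch has an energy of -47.1 kcal/mol, with 1.42 Å for N2-C3 (bond order 1.16), 1.46 Å for N5-C6 (1.20).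

The path goes on beyond the point at 97% of that stretch: the energy there is still 15.3 kcal/mol above the minimum at the product end of the path. The calculation arrives at a -62.4 kcal/mol reaction energy between the minima at the two ends of the path, in electronic energy at B3LYP-D3(BJ)/def2-SVP in the gas phase.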